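`C/[CH:4]=[CH:8]\[CH2:2][O:9]O`

A: C4 carries a methyl group and a double bond to C8. C2 is a methylene carbon next to C8, and it holds O9, the inner oxygen of a hydroperoxy group. Drawn out, the step is `C/[CH:4]=[CH:8]\[CH2:2][O:9]O>>C[CH:4]([O:9]O)[CH:8]=[CH2:2]`.

B: What has to change?

A: C4-O9 forms and C2-O9 breaks. C8-C4 drops to a single bond, and C2-C8 rises to a double bond. No hydrogen moves, and the oxygen-oxygen bond stays as drawn.

B: What would one expect from the structures alone?

A: The forecaster reasoned that a shift of one oxygen along three carbons could have no tight cyclic transition state. The forecaster pictured a bridged arrangement instead, with O9 above C8 and long bonds to both C2 and C4. It reasoned that the barrier would come close to the cost of breaking a carbon-oxygen bond. The incipient bond to C4 should offset only part of that. The forecaster argued that the gain at a secondary carbon and the cost of a terminal alkene would nearly cancel, and that the transition state should lie near the middle of the path. The forecaster expected the two bonds to change together because O9 would be shared about equally. It expected one smooth stage through that single transition state.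

B: Which energies and bond measures do we use?

A: Energies are given in electronic energy at B3LYP-D3(BJ)/def2-SVP in the gas phase, unless something else is named, and a barrier is counted from the minimum at the reactant end of the path. For the bonds, by bond order is meant the Wiberg bond order in the IAO basis.

B: Where on the path does the transition state lie?

A: The transition state comes at 46% of the stretch of the path in which the bonds change. Watch O9 and its bonds to C2 and C4: at 46% of the stretch of the path in which the bonds change the electronic energy at B3LYP-D3(BJ)/def2-SVP in the gas phase is 51.0 kcal/mol above the minimum at the reactant end of the path, with C4-O9 at 2.24 Å (bond order 0.35), C2-O9 at 2.19 Å (0.39).

B: How high is the climb to that point?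

A: The calculation gives a barrier in electronic energy above the minimum at the reactant end of the path at ωB97M-V/def2-TZVP//B3LYP-D3(BJ)/def2-SVP in the gas phase that comes to 57.4 kcal/mol. Beside it stands a barrier in electronic energy above the minimum at the reactant end of the path at B3LYP-D3(BJ)/def2-SVP in the gas phase that comes to 51.0 kcal/mol. The blind forecast of 40.0 kcal/mol for the barrier in electronic energy above the minimum at the reactant end of the path at B3LYP-D3(BJ)/def2-SVP in the gas phase came out 11.0 kcal/mol too low.

B: And its position, judged by the bonds?

A: The blind forecast that the transition state would be central holds: judged by how far the bond changes have come at the transition state, 47% on average (under 40% early, over 60% late), the transition state is central; the per cent of the stretch says where it lies on the way, which is another measure.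

B: How many stages does the path have?

A: The blind forecast that the path would run in one stage holds: the path has a single stage.

B: Do C2-O9 and C4-O9 change together, or one after the other?

A: The forecast that the two bonds would change together along the path does not hold: along the path C2-O9 changes before C4-O9. At the transition state, C2-O9 is further along than C4-O9. C2-O9 reaches half of its change at 38% of the stretch of the path in which the bonds change, and then C4-O9 reaches half of its change at 60% of that stretch.

B: What do C4-O9 and C2-O9 look like towards the close of the stretch?

A: At 97% of the stretch of the path in which the bonds change the electronic energy at B3LYP-D3(BJ)/def2-SVP in the gas phase is 19.1 kcal/mol above the minimum at the reactant end of the path, with C4-O9 at 1.56 Å (bond order 0.86), C2-O9 at 2.46 Å (0.05). The point at 97% of that stretch is not the path's end: its energy stands 20.9 kcal/mol above the minimum at the product end of the path. Last comes a reaction energy in electronic energy between the minima at the two ends of the path at B3LYP-D3(BJ)/def2-SVP in the gas phase that comes to -1.8 kcal/mol.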